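On seeing `C/[N:5]=[C:4](\C(F)(F)F)[O:3][c:7]1cccc(C(F)F)c1>>C[N:5]([C:4](C(F)(F)F)=[O:3])[c:7]1cccc(C(F)F)c1` the forecaster thought of an aryl carbon moving from oxygen to nitrogen. As drawn, from left to right, this step is a Chapman rearrangement. In the drawing, O3 and N5 both sit on C4, which also carries the trifluoromethyl group. N5 carries a methyl group, and C7 is the ring carbon bonded to O3. The difluoromethyl group stands meta to C7. C7-N5 forms and C7-O3 breaks, while O3-C4 rises to a double bond and C4-N5 drops to a single bond.

The forecaster reasoned that C7 would have to pass from O3 to N5 through a tight ring of C4, N5, C7 and O3. The forecaster pictured N5 attacking C7 as a nucleophile, with O3 as the leaving group. That ring should give poor overlap between the nitrogen lone pair and the arene, which would make the step demanding. The forecaster argued that the trifluoromethyl group would draw electron density away from N5 and weaken its attack. The difluoromethyl group should make the ring somewhat more accepting of that attack through its inductive pull. It could not take up negative charge at the attacked carbon directly, the forecaster reasoned. Without solvent, a polarized transition state would get no help. From these points the forecaster inferred a figure for the barrier.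

The exchange at C7 should be fairly synchronous, with both bonds stretched to similar lengths. The forecaster reasoned that the carbon-oxygen bond would be a little shorter since oxygen would depart late. The forecaster concluded that this symmetry would place the transition state centrally between reactant and product.

Now to the calculation, with one convention to settle: unless the sentence names something else, read every energy as free energy (harmonic, 1 atm) at ωB97M-V/def2-TZVP on geometries from B3LYP-D3(BJ)/def2-SVP in the gas phase and every barrier as measured from the reactant at its lowest located minimum. The step ends at the amide with a reaction energy of -20.4 kcal/mol in free energy (harmonic, 1 atm) between the reactant and the product, each at its lowest located minimum at ωB97M-V/def2-TZVP//B3LYP-D3(BJ)/def2-SVP in the gas phase. How high is the climb on the way there? Level after level on the same structures (the saddle point and the minima on both sides, from B3LYP-D3(BJ)/def2-SVP), the barrier in free energy (harmonic, 1 atm) above the reactant at its lowest located minimum in the gas phase reads 41.3 kcal/mol at B3LYP-D3(BJ)/def2-SVP, 44.6 kcal/mol at M06-2X/6-311+G(d,p), 41.2 kcal/mol at PBE0-D3(BJ)/def2-SVP, 43.0 kcal/mol at ωB97X-D/def2-SVP and 40.7 kcal/mol at ωB97M-V/def2-TZVP. The blind forecast of 38.0 kcal/mol for the barrier in free energy (harmonic, 1 atm) above the reactant at its lowest located minimum at ωB97M-V/def2-TZVP//B3LYP-D3(BJ)/def2-SVP in the gas phase was 2.7 kcal/mol too low. Next comes the medium around the molecule. Going from the gas phase to the SMD (solvation model based on density) continuum model of toluene at B3LYP-D3(BJ)/def2-SVP, in electronic energy, lowers the barrier, counted from the reactant at its lowest located minimum, by 1.5 kcal/mol, and going from the gas phase to the SMD (solvation model based on density) continuum model of acetonitrile at B3LYP-D3(BJ)/def2-SVP, in electronic energy, lowers the barrier, counted from the reactant at its lowest located minimum, by 2.8 kcal/mol.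

Now the geometry around C7. The bond that forms ends with C7-N5 at 1.44 Å at the product end of the path. The computed structure in between has C7-N5 at 1.92 Å at the transition state, and the forecast of 1.98 Å for C7-N5 was 0.06 Å too long, which counts as a hit. The bond that breaks starts from C7-O3 at 1.38 Å at the reactant end of the path. In that same computed structure it then stands as C7-O3 at 1.79 Å at the transition state, and the forecast of 1.92 Å for C7-O3 was 0.13 Å too long, which counts as a hit.

Bonding and charge come next: the bond orders are of Wiberg's kind, in the IAO basis and the charges are IAO charges, at B3LYP-D3(BJ)/def2-SVP. Around C4 the computed structure carries an O3-C4 bond order of 1.31 at the transition state and a C4-N5 bond order of 1.58. The oxygen goes from O3 with a charge of -0.28 e at the reactant end of the path to O3 with a charge of -0.38 e at the transition state. The nitrogen goes from N5 with a charge of -0.30 e at the reactant end of the path to N5 with a charge of -0.23 e at the transition state.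

How far has each bond at C7 come? C7-N5 stands at 47% of its change in bond order, and C7-O3 stands at 49% of its change in bond order. C7-O3 and C7-N5 are about equally far along at the transition state, with a synchronicity of 0.98 at the transition state. The two forming and breaking bonds have made 48% of their change in bond order on average at the transition state. Along the path the bonds change in one stage. The blind forecast that the transition state would be central holds: this is a central transition state.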